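`CC(=O)[N-:2]/[N+:7](C)=[N:9]/C(F)(F)F.N#CC[C:8]#[CH:6]>>CC(=O)[N:2]1[N:7](C)[N:9](C(F)(F)F)[C:8](CC#N)=[CH:6]1`

`CC(=O)[N-:2]/[N+:7](C)=[N:9]/C(F)F.N#CC[C:8]#[CH:6]>>CC(=O)[N:2]1[N:7](C)[N:9](C(F)F)[C:8](CC#N)=[CH:6]1`

The pair shown is made of two reactions of a single class: each time, from left to right as drawn, a 1,3-dipolar cycloaddition of an azimine to an alkyne.

The single change between the two reactions is the group on N9: the trifluoromethyl member carries a trifluoromethyl group there, the difluoromethyl member a difluoromethyl group, with one hydrogen in place of one fluorine. On the left-hand side of each reaction stand two separate molecules. One is the azimine, a chain of three nitrogens: N2 bears an acetyl group and a formal negative charge, N7 in the middle bears a methyl group and a formal positive charge, and N7 is double-bonded to N9. The other is the alkyne, whose triple bond joins the terminal carbon C6 to C8, and C8 bears a cyanomethyl group. On the right-hand side stands one neutral molecule, with a five-membered ring of N2, N7, N9, C8 and C6. In both members the right-hand side has two bonds that the left-hand side lacks: N9-C8 and N2-C6. No bond is gone entirely: N9-N7 drops to a single bond, and C8-C6 drops from a triple to a double bond. The changed group sits directly on N9, an atom whose bonds change, on both sides: on the left at the end of the nitrogen chain, on the right on a ring atom between N7 and C8.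

The four numbers rest on the structures optimised at B3LYP-D3(BJ)/def2-SVP; what is compared throughout is the electronic reaction energy in the gas phase; which member has the lower, that is the more negative, reaction energy is said only for differences above 1.0 kcal/mol; either member's reaction energy is a difference between the separate, relaxed molecules of the two sides: right-hand side less left-hand side. The trifluoromethyl member has a reaction energy of -73.4 kcal/mol at B3LYP-D3(BJ)/def2-SVP, the difluoromethyl member one of -70.0 kcal/mol: a difference of 3.4 kcal/mol, and the trifluoromethyl member lies lower. At B3LYP-D3(BJ)/def2-TZVP the trifluoromethyl member shows a reaction energy of -63.2 kcal/mol, the difluoromethyl member one of -60.4 kcal/mol: a difference of 2.8 kcal/mol, and the trifluoromethyl member lies lower. The difluoromethyl member's reaction energy less the trifluoromethyl member's equals the energy of an exchange on paper, in which the difluoromethyl member's reaction runs forwards and the trifluoromethyl member's backwards. Between B3LYP-D3(BJ)/def2-SVP and B3LYP-D3(BJ)/def2-TZVP the shifts in reaction energy are +10.2 kcal/mol for the trifluoromethyl member, +9.6 kcal/mol for the difluoromethyl member; that takes the difference from +3.4 kcal/mol to +2.8 kcal/mol: a change of 0.6 kcal/mol. For 590 counted pairs from 390 reactions of the class, the median shift of a reaction energy is 9.5 kcal/mol in size, the median change of a difference 1.1 kcal/mol; eight in ten differences change by 1.8 kcal/mol or less; a lower member can be named at B3LYP-D3(BJ)/def2-SVP in 463 pairs: at B3LYP-D3(BJ)/def2-TZVP the same member is lower in 425, the other in none, and the call is too close in 38; the pairs counted for the class include this pair. For a pair of the class that was not counted, take the difference at B3LYP-D3(BJ)/def2-TZVP to be its value at B3LYP-D3(BJ)/def2-SVP: within 1.8 kcal/mol of that value eight times out of ten; the ranking is kept in 425 of 463 ranked pairs; a difference changes by 1.1 kcal/mol in the median, a reaction energy on its own shifts by 9.5 kcal/mol: at least twice as much; what is measured is the change of level, not the error of either level. Carried over unchanged, this pair's difference would be off by 0.6 kcal/mol, within the 1.8 kcal/mol allowed; at B3LYP-D3(BJ)/def2-SVP as at B3LYP-D3(BJ)/def2-TZVP, the lower reaction energy belongs to the trifluoromethyl member.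

How often such an estimate holds was counted on some computed cases of the class; for further cases it may hold less often.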